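The groups at the reacting atoms can be read off the reaction as drawn: `CCC(=O)[N-:7][N+:1](C)=[CH2:8].CO[C:9]#[CH:4]>>CCC(=O)[N:7]1[N:1](C)[CH2:8][C:9](OC)=[CH:4]1`. As drawn, from left to right, this step is a 1,3-dipolar cycloaddition of an azomethine imine to an alkyne. In the azomethine imine `[CH2:8]=[N+:1](C)[N-:7]C(=O)CC`, N7 carries the formal negative charge and a propanoyl group, and its neighbour N1 carries the formal positive charge and a methyl group. N1 is double-bonded to C8, a methylene end with two hydrogens. The alkyne `[CH:4]#[C:9]OC` is terminal: C4 bears one hydrogen, and C9 bears a methoxy group through its oxygen. Two bonds form: C8-C9 joins the methylene carbon to the methoxy-bearing alkyne carbon, and N7-C4 joins the acylated nitrogen to the alkyne carbon that carries the hydrogen. C8-N1 drops to a single bond. C9-C4, a triple bond in the alkyne, is a double bond in the product `CCC(=O)[N:7]1[CH:4]=[C:9](OC)[CH2:8][N:1]1C`. This product carries no formal charges, and N7, N1, C8, C9 and C4 make up its five-membered ring. A barrier is counted from the separated molecules; nothing was optimised in a solvent model: the gas-phase geometries are kept, and the energy in such a model is computed on them as they are; barriers are told in electronic energy, at B3LYP-D3(BJ)/def2-SVP. This step's barrier stands at 8.8 kcal/mol in the gas phase and at 10.5 kcal/mol in a conductor-like polarizable continuum model of toluene; the shift with the change of medium is +1.7 kcal/mol. Taking the 187 counted steps of the class together, the median of the shifts is +1.7 kcal/mol, and +1.0 kcal/mol to +3.0 kcal/mol is the span of eight in ten; this step belongs to those counted and lies within that span. With a further step of the class in view, add 1.7 kcal/mol to the value in the gas phase, and the result estimates that step's barrier in the conductor-like model of toluene; that estimate has a margin of 1.3 kcal/mol (so far does the span reach from its median); the margin speaks of the shift alone and leaves open whether the continuum model is right; with 1.3 kcal/mol of margin on 1.7 kcal/mol, eight cases of ten share the sign of the shift, while its size runs from +1.0 kcal/mol to +3.0 kcal/mol. Put to this step, the rule gives 8.8 kcal/mol plus 1.7 kcal/mol, or 10.5 kcal/mol: to the tenth the barrier computed in the conductor-like model of toluene; the barrier in the gas phase, left as it is, lies 1.7 kcal/mol from the value computed in the conductor-like model of toluene.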